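`O=c1o[cH:3][c:1](C(F)(F)F)[cH:6][cH:2]1.Br[C:4]#[CH:8]>>O=C1O[C@@H:3]2[C:1](C(F)(F)F)=[CH:6][C@H:2]1[CH:8]=[C:4]2Br`

`O=c1o[cH:3][c:1](-c2ccccc2)[cH:6][cH:2]1.Br[C:4]#[CH:8]>>O=C1O[C@H:3]2[C:1](c3ccccc3)=[CH:6][C@@H:2]1[CH:8]=[C:4]2Br`

As drawn, from left to right, either reaction is a Diels-Alder reaction of a 2-pyrone with an alkyne.

The single change between the trifluoromethyl member and the phenyl member is the group on C1: a trifluoromethyl group in the one, a phenyl ring in the other. In both members the diene is a six-membered pyrone ring, a cyclic ester in which the ring oxygen joins the carbonyl carbon to C3. From C3 the ring runs on through C1, C6 and C2, and C2 is bonded to the carbonyl carbon. The partner in both is bromoacetylene, whose triple bond C8-C4 carries bromine on C4 and hydrogen on C8. Two bonds form, C2-C8 and C3-C4, and no bond is drawn as breaking. C1-C3 and C2-C6 each drop to a single bond, C6-C1 rises to a double bond, and C8-C4 becomes a double bond. The varied group stands on C1, which forms no new bond to the alkyne and is next to C3, an atom that does. Each product is a bicyclic lactone with C3 and C2 as its bridgeheads. Three bridges link them: the ring oxygen with the carbonyl carbon, the alkene C6-C1 bearing the varied group, and the alkene C8-C4 bearing bromine. The new six-membered ring runs through C2, C8, C4, C3, C1 and C6.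

Electronic energy and the level B3LYP-D3(BJ)/def2-SVP apply to every barrier here; each structure is the one optimised in the gas phase, with the solvent model added by a single-point calculation; the zero of both barriers is the separated molecules; two barriers that lie 1.0 kcal/mol or less apart count as too close to call. The trifluoromethyl member comes to a barrier of 18.3 kcal/mol in the gas phase, the phenyl member to one of 16.6 kcal/mol, a gap of 1.7 kcal/mol with the phenyl member as the lower. In a conductor-like polarizable continuum model of toluene the calculation gives 18.8 kcal/mol for the trifluoromethyl member and 17.0 kcal/mol for the phenyl member; the phenyl member's is the lower by 1.8 kcal/mol. Set against the gas phase, the conductor-like model of toluene moves the trifluoromethyl member's barrier by +0.5 kcal/mol and the phenyl member's by +0.4 kcal/mol; taken as the phenyl member's barrier less the trifluoromethyl member's, the gap is -1.7 kcal/mol in the gas phase and -1.8 kcal/mol in the conductor-like model of toluene, a move of 0.1 kcal/mol. For the 533 pairs counted in this class, which 315 reactions make up, the sizes of the moves have these medians: 0.7 kcal/mol for a barrier, 0.2 kcal/mol for a gap; for eight of ten gaps the move is 0.5 kcal/mol or less; among the 344 pairs with a called gap in the gas phase the order is the same in the conductor-like model of toluene for 320, the other way round for none and too close to call for 24; this pair is among those counted. Should a further pair of this class come up, take the gap in the gas phase as the estimate of the gap in the conductor-like model of toluene, usually to within 0.5 kcal/mol; against a gap's 0.2 kcal/mol, a barrier's own median move is 0.7 kcal/mol: twice as much or more; these numbers are on the change of medium alone, not on how true the continuum model is. For this pair the gap's move is 0.1 kcal/mol: within the 0.5 kcal/mol that covers eight cases of ten; the pair's order holds: the phenyl member has the lower barrier in the gas phase and in the conductor-like model of toluene.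

How often such an estimate holds was counted on some computed cases of the class; for further cases it may hold less often.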